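Here is the step for today, and you should read it slowly: `C[Se@:5](=[O:9])[CH2:2]/[CH:6]=[CH:8]/c1ccc(C#N)cc1>>C[Se:5][O:9][C@H:8](c1ccc(C#N)cc1)[CH:6]=[CH2:2]`. The forecaster's first thought on seeing it was that one cyclic shift of atoms would do the whole job and that no charged intermediate would be needed. The step drawn here, read from left to right, is a [2,3]-sigmatropic rearrangement of an allylic sulfoxide or selenoxide (the Mislow-Evans type).

You can read the rest off the drawing yourself. On the left, Se5 carries a methyl group, the oxygen O9 and the methylene carbon C2. C2 is joined to C6, C6 is double-bonded to C8, and C8 bears an aryl ring with a cyano group in the para position. On the right, O9 links Se5 to C8, and C2 and C6 make a terminal vinyl group. So C8-O9 forms, C2-Se5 breaks, C6-C2 rises to a double bond, and C8-C6 drops to a single bond, as does Se5-O9.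

How hard should that be? The forecaster thought the oxygen on selenium would already be nucleophilic, and it judged selenium an easily detached leaving group. That alone should make the step easy. What might push the other way? The forecaster argued that C8 would lose its conjugation with the aryl ring on becoming a tetrahedral carbinol carbon. It reasoned that the cyano group would disfavor any partial positive charge at C8. Both effects should raise the barrier. Where would that leave the transition state? The forecaster expected it to be central on the path. And the two bonds at that point? It pictured the breaking carbon-selenium bond stretched well beyond its normal length, and it pictured the forming carbon-oxygen bond still long.

Now let us turn to the calculation. The path has a single stage, and the saddle point on it has a single imaginary frequency of 191i cm-1. There the reacting atoms form a ring of five atoms: Se5, O9, C8, C6 and C2.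

Start with the bond that breaks. The reactant end of the path has a C2-Se5 distance of 2.05 Å at the reactant end of the path, and the saddle point has a C2-Se5 distance of 2.62 Å at the transition state. The forecast of 2.45 Å for C2-Se5 came out 0.17 Å too short.

Next, take the bond that forms. The path ends with a C8-O9 distance of 1.43 Å at the product end of the path, and the saddle point shows a C8-O9 distance of 2.10 Å at the transition state. The forecast of 2.05 Å for C8-O9 came out 0.05 Å too short, which counts as a hit.

What about the motion across the saddle point? Of the stretching of the two forming and breaking bonds in the imaginary mode, C8-O9 makes up 65%.

Distances are one measure, and bonding is another. The charges are IAO charges and the bond orders are of Wiberg's kind, in the IAO basis, at B3LYP-D3(BJ)/def2-SVP. The ring at the saddle point carries a bond order of 1.51 for C6-C2 at the transition state, a bond order of 1.39 for C8-C6 and a bond order of 1.16 for Se5-O9. What of the two bonds that are made and broken? The optimised structure has a bond order of 0.33 for C8-O9 and a bond order of 0.34 for C2-Se5. C2-Se5 has made 56% of its change in bond order, and C8-O9 has made 32% of its change in bond order. The two forming and breaking bonds have made 44% of their change in bond order on average, with a synchronicity of 0.72 at the transition state. The blind forecast that the transition state would be central holds: this is a central transition state.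

And the selenium and oxygen pair? The reactant end of the path carries a charge of 1.08 e on Se5 at the reactant end of the path and a charge of -0.86 e on O9. At the saddle point you find a charge of 0.72 e on Se5 at the transition state and a charge of -0.71 e on O9.

That leaves the energies. For these, what follows is electronic energy at ωB97M-V/def2-TZVP on geometries from B3LYP-D3(BJ)/def2-SVP in the gas phase, with each barrier counted from the minimum at the reactant end of the path, wherever nothing else is named. Overall the step comes out with a reaction energy of -12.6 kcal/mol between the minima at the two ends of the path, in electronic energy at ωB97M-V/def2-TZVP//B3LYP-D3(BJ)/def2-SVP in the gas phase. How high is the climb to the saddle point? The calculation gives a 16.2 kcal/mol barrier above the minimum at the reactant end of the path, in electronic energy at ωB97M-V/def2-TZVP//B3LYP-D3(BJ)/def2-SVP in the gas phase. The blind forecast of 17.0 kcal/mol for the barrier in electronic energy above the minimum at the reactant end of the path at ωB97M-V/def2-TZVP//B3LYP-D3(BJ)/def2-SVP in the gas phase came out 0.8 kcal/mol too high, which counts as a hit.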